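`CC[C:9]#[N+:6][CH2-:1].C/[CH:2]=[CH:7]\CC#N`

We have two bonds to make on this board, C9-C2 and C1-C7, and here is the reaction that makes them: `CC[C:9]#[N+:6][CH2-:1].C/[CH:2]=[CH:7]\CC#N>>CC[C:9]1=[N:6][CH2:1][C@H:7](CC#N)[C@@H:2]1C`. Nothing on the drawing breaks outright, but C2-C7 drops to a single bond and N6-C9 drops from a triple to a double bond. As drawn, from left to right, this step is a 1,3-dipolar cycloaddition of a nitrile ylide to an alkene.

Let us read the structures one at a time. One partner is `[CH2-:1][N+:6]#[C:9]CC`. Its carbon C1 is a methylene end with a formal negative charge, and it is bonded to N6, which carries a formal positive charge. N6 is bonded in turn to C9, and C9 bears an ethyl group. The other partner is `C/[CH:2]=[CH:7]\CC#N`. Here C2 bears a methyl group, C7 bears a cyanomethyl group, and the two carbons are joined by a double bond. The product `CC[C:9]1=[N:6][CH2:1][C@H:7](CC#N)[C@@H:2]1C` holds a five-membered ring. Walking round it from C9 we meet N6, C1, C7 and C2, and C2 is bonded back to C9. The ethyl group stays on C9, the methyl group on C2 and the cyanomethyl group on C7.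

Now we walk the path from the reactant end, and we put our terms on the board. Unless something else is named, barriers are counted from the complex of the two partners and given in electronic energy, in the gas phase, at B3LYP-D3(BJ)/def2-SVP. The bond orders are of Wiberg's kind, in the IAO basis.

Two gaps are ours to watch, the one between C9 and C2 and the one between C1 and C7. Once 25% of the stretch of the path in which the bonds change lies behind, the electronic energy at B3LYP-D3(BJ)/def2-SVP in the gas phase has come to 8.3 kcal/mol above the complex of the two partners; C9-C2 measures 2.56 Å (bond order 0.12), C1-C7 measures 2.78 Å (0.10).

Where on the stretch does the transition state lie? The transition state comes at 41% of the stretch of the path in which the bonds change. How high is that saddle point? The calculation gives a 9.7 kcal/mol barrier in electronic energy above the complex of the two partners at B3LYP-D3(BJ)/def2-SVP in the gas phase. Beside it we write an 11.0 kcal/mol barrier in electronic energy above the complex of the two partners at ωB97M-V/def2-TZVP//B3LYP-D3(BJ)/def2-SVP in the gas phase.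

How far have the two forming bonds come there, by their bond orders? The two forming bonds have made 23% of their change in bond order at the transition state, on average: by that measure (under 40% early, over 60% late) it is early; where it lies on the way, in per cent of the stretch, is another measure. Which of C9-C2 and C1-C7 has come further at the transition state? C9-C2 and C1-C7 are about equally far along at the transition state. And along the path, do C9-C2 and C1-C7 change together, or one after the other? Along the path C9-C2 and C1-C7 change together. The path runs in one stage.

We go back to C9, C2, C1 and C7 on the other side of the saddle point. Once 76% of the stretch of the path in which the bonds change lies behind, the electronic energy at B3LYP-D3(BJ)/def2-SVP in the gas phase has come to 14.0 kcal/mol below the complex of the two partners; C9-C2 measures 1.99 Å (bond order 0.74), C1-C7 measures 2.01 Å (0.76).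

From the point at 76% of that stretch the energy has 50.9 kcal/mol yet to fall to the minimum at the product end of the path. The step as a whole carries a reaction energy that comes to -64.9 kcal/mol in electronic energy between the minima at the two ends of the path at B3LYP-D3(BJ)/def2-SVP in the gas phase. With the geometries unchanged, a better level, ωB97M-V/def2-TZVP, gives this step a reaction energy of -73.2 kcal/mol.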